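`O=[N+]([O-])c1ccc(-[n:6]2[c:8](=O)[o:7][c:1](-c3ccccc3)[n:5]2)cc1`

A nitrophenyl group on N6, a phenyl group on C1 and an exocyclic carbonyl oxygen on C8 are the substituents that the drawn reaction places at its reacting atoms: `O=[N+]([O-])c1ccc(-[n:6]2[c:8](=O)[o:7][c:1](-c3ccccc3)[n:5]2)cc1>>O=[C:8]=[O:7].O=[N+]([O-])c1ccc([N-:6][N+:5]#[C:1]c2ccccc2)cc1`. As drawn, from left to right, this step is a loss of carbon dioxide from a 1,3,4-oxadiazol-2(3H)-one to a nitrile imine.

The reactant is built on a five-membered ring of two nitrogens, two carbons and one oxygen. Going round it, N6 is bonded to the carbonyl carbon C8, C8 to the ring oxygen O7, O7 to C1, C1 to N5, and N5 back to N6. N5 is the one ring nitrogen that bears no substituent. C1 stands between O7 and N5 and carries the phenyl group. C8 stands between N6 and O7 and bears its exocyclic oxygen through a double bond. N6 stands between N5 and C8 and bears the substituted phenyl ring, whose nitro group lies para to N6.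

Two bonds break: C1-O7 and N6-C8. Cutting both separates a fragment of C8, O7 and the carbonyl oxygen from a fragment of C1, N5 and N6, and the nitrogen-nitrogen bond stays in place. In the small fragment, C8-O7 rises to a double bond, and C8 now bears two doubly bonded oxygens: this is carbon dioxide. In the other fragment, C1-N5 is drawn as a triple bond, N5 bears a formal positive charge, and N6, bonded now to N5 and its aryl ring alone, bears a formal negative charge.

Electronic energies in the gas phase, barriers from the reactant at its lowest located minimum; both levels on geometries from B3LYP-D3(BJ)/def2-SVP. Between B3LYP/def2-SVP and B3LYP-D3(BJ)/def2-SVP this step's barrier moves by +0.2 kcal/mol: from 52.1 kcal/mol to 52.3 kcal/mol. Over 35 steps of the class, computed alike, that change has a median of +0.1 kcal/mol; its middle eight tenths run from -0.1 kcal/mol to +0.2 kcal/mol: this step lies at the upper edge of that span. A small median move, +0.1 kcal/mol: on a next step of this class computed alike allow for 0.2 kcal/mol around the barrier at B3LYP/def2-SVP with the median added: so near the sum came to the barrier at B3LYP-D3(BJ)/def2-SVP in eight of ten or more of these steps. Tried on this step: 52.2 kcal/mol expected, 52.3 kcal/mol found at B3LYP-D3(BJ)/def2-SVP: off by 0.1 kcal/mol, inside the allowance.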